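The question is how high the barrier of the step `Cl/[CH:8]=[CH:4]/[CH:2]=[O:9].CO[C:7](C)=[CH2:5]>>CO[C@@:7]1(C)[O:9][CH:2]=[CH:4][C@H:8](Cl)[CH2:5]1` stands, and how that number depends on its starting point and on the level of theory.

C8 carries the chlorine and is double-bonded to C4. C4 is joined to C2, the aldehyde carbon, which is double-bonded to O9. C7 carries a methoxy group and a methyl group and is double-bonded to the methylene end C5. Two bonds form, C8-C5 and O9-C7. C4-C2 rises to a double bond. C8-C4 drops to a single bond, C2-O9 drops to a single bond and C5-C7 drops to a single bond. The step drawn here, read from left to right, is a hetero-Diels-Alder reaction of a heterodiene with an alkene.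

The forecaster reasoned that the methoxy group would push electron density through C7 onto C5. It expected the carbonyl group and the chlorine to make C8 the most electrophilic site. The forecaster judged that this polar match should lower the barrier against an unpolarised case. For the reaction energy, the forecaster reasoned that trading two pi bonds for two sigma bonds should release energy. It expected the lost conjugation of both reactants to cost something against that. A ketal centre and a ring enol ether in the product should pay some of it back.

The setting, unless another is named: electronic energy, ωB97M-V/def2-TZVP//B3LYP-D3(BJ)/def2-SVP, the gas phase, with a barrier measured from the separated molecules. This step's numbers are for its endo transition state. Endo and exo go by the alkene's methyl group here, and not by its ether group. The calculation finds a barrier of 19.5 kcal/mol at ωB97M-V/def2-TZVP//B3LYP-D3(BJ)/def2-SVP in the gas phase, in electronic energy, above the separated molecules. The blind forecast of 18.0 kcal/mol for the barrier in electronic energy above the separated molecules at ωB97M-V/def2-TZVP//B3LYP-D3(BJ)/def2-SVP in the gas phase lies 1.5 kcal/mol under the calculated value and counts as a hit.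

The reactant end of the path is a complex of the two partners, a starting point of its own. Counted from there, the same saddle point carries a barrier of 20.0 kcal/mol at ωB97M-V/def2-TZVP//B3LYP-D3(BJ)/def2-SVP in the gas phase, in electronic energy, above the complex of the two partners. The gap between the two starting points can also be read at the level of the geometries. Counted from the complex of the two partners the barrier in electronic energy at B3LYP-D3(BJ)/def2-SVP in the gas phase is 4.4 kcal/mol higher than counted from the separated molecules. One caution: in a basis of this size each partner borrows the other's basis functions once the two are close, which lowers the complex and the transition state by a few kcal/mol against the separated molecules (basis-set superposition).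

The level of theory is the next question. One set of structures, the saddle point and the minima on both sides as optimised at B3LYP-D3(BJ)/def2-SVP, gives a barrier in electronic energy above the separated molecules in the gas phase of 12.0 kcal/mol at B3LYP-D3(BJ)/def2-SVP, 11.9 kcal/mol at B3LYP-D3(BJ)/6-31G(d), 14.8 kcal/mol at M06-2X/6-31G(d), 10.6 kcal/mol at PBE0-D3(BJ)/def2-SVP and 19.5 kcal/mol at ωB97M-V/def2-TZVP. Three of these levels can be held against the level of the geometries. In the first comparison, from B3LYP-D3(BJ)/def2-SVP to B3LYP-D3(BJ)/6-31G(d)//B3LYP-D3(BJ)/def2-SVP the barrier, counted from the separated molecules, moves by 0.1 kcal/mol: the two values count as about the same; both barriers are in electronic energy in the gas phase. In the second, from B3LYP-D3(BJ)/def2-SVP to M06-2X/6-31G(d)//B3LYP-D3(BJ)/def2-SVP the barrier, counted from the separated molecules, rises by 2.8 kcal/mol; both barriers are in electronic energy in the gas phase. In the third, from B3LYP-D3(BJ)/def2-SVP to PBE0-D3(BJ)/def2-SVP//B3LYP-D3(BJ)/def2-SVP the barrier, counted from the separated molecules, falls by 1.4 kcal/mol; both barriers are in electronic energy in the gas phase.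

Last comes where the step leads. The path has a reaction energy of -30.0 kcal/mol at B3LYP-D3(BJ)/def2-SVP in the gas phase, in electronic energy, between the minima at the two ends of the path. The step has a reaction energy of -34.9 kcal/mol at ωB97M-V/def2-TZVP//B3LYP-D3(BJ)/def2-SVP in the gas phase, in electronic energy, between the minima at the two ends of the path. The two sides have a reaction energy of -35.4 kcal/mol at ωB97M-V/def2-TZVP//B3LYP-D3(BJ)/def2-SVP in the gas phase, in electronic energy, between the separate, relaxed molecules of the two sides. The blind forecast of -29.0 kcal/mol for the reaction energy in electronic energy between the separate, relaxed molecules of the two sides at ωB97M-V/def2-TZVP//B3LYP-D3(BJ)/def2-SVP in the gas phase lies 6.4 kcal/mol over the calculated value.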